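Student: If I quote a barrier for this fragmentation, how does the number depend on the level it is quoted at?

Let us start with the bonds. In `C[C@@H:4]([OH:9])[C@H:5](O)[CH:8]=O` the hydroxyl oxygen O9 sits on C4, and C4 is joined to C5, which carries the aldehyde carbon C8. To reach `C/[CH:4]=[CH:5]\O` and `O=[CH:8][OH:9]`, C8-O9 forms, C5-C8 breaks and C4-O9 breaks. C5-C4, drawn single in the reactant, rises to a double bond in the enol. The hydroxyl group therefore leaves C4 and ends on the aldehyde carbon, which departs as formic acid. At the saddle point the reacting atoms C4, C5, C8 and O9 form a ring of four atoms.

The saddle point and the minima on both sides of it were optimised at B3LYP-D3(BJ)/def2-SVP in the gas phase. The two other levels are single points on those same structures. That leaves three things open. What does going to each of the other levels do to the barrier? How high is the barrier at each of them? And what is the reaction energy at each?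

One convention comes ahead of any energy: unless something else is named, an energy here is an electronic energy at B3LYP-D3(BJ)/def2-SVP in the gas phase, and a barrier is counted from the minimum at the reactant end of the path.

Now the shifts, one level after another. As for the Minnesota level, set against B3LYP-D3(BJ)/def2-SVP, M06-2X/def2-TZVP//B3LYP-D3(BJ)/def2-SVP raises the barrier, counted from the minimum at the reactant end of the path, by 6.9 kcal/mol, both in electronic energy in the gas phase. For the remaining one, set against B3LYP-D3(BJ)/def2-SVP, ωB97M-V/def2-TZVP//B3LYP-D3(BJ)/def2-SVP raises the barrier, counted from the minimum at the reactant end of the path, by 4.2 kcal/mol, both in electronic energy in the gas phase.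

With the shifts in hand, the barriers themselves can be set out in the same order of levels. For this four-atom ring, the barrier in electronic energy above the minimum at the reactant end of the path in the gas phase, always with the saddle point and the minima on both sides as optimised at B3LYP-D3(BJ)/def2-SVP, comes to 53.6 kcal/mol at B3LYP-D3(BJ)/def2-SVP, 60.5 kcal/mol at M06-2X/def2-TZVP and 57.8 kcal/mol at ωB97M-V/def2-TZVP.

The reaction energies are a separate matter, and they run from the reactant minimum to the pair of products at the other end of the path. At the geometry's own level the calculation finds a -12.4 kcal/mol reaction energy in electronic energy between the minima at the two ends of the path at B3LYP-D3(BJ)/def2-SVP in the gas phase. The next level yields a -6.1 kcal/mol reaction energy in electronic energy between the minima at the two ends of the path at M06-2X/def2-TZVP//B3LYP-D3(BJ)/def2-SVP in the gas phase. For the last of the three, the step comes out with a -6.4 kcal/mol reaction energy in electronic energy between the minima at the two ends of the path at ωB97M-V/def2-TZVP//B3LYP-D3(BJ)/def2-SVP in the gas phase.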